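In `Clc1ccc([C:5]#[CH:8])cc1` a chlorophenyl ring, its chlorine opposite the point of attachment, sits on C5 of the triple bond, and C8, the other end of that triple bond, carries one hydrogen and nothing else. The ring is joined to the triple bond directly, with no atom between them. In `C[S:3][OH:2]`, methanesulfenic acid, a methyl group sits on the sulfur S3, S3 is joined to O2, and O2 carries the hydrogen H2. Both partners are neutral as drawn.

The O2-H2 bond breaks, and H2 goes over to the ring-bearing carbon, where the C5-H2 bond forms. In the same step S3 attaches to the terminal carbon, and the C8-S3 bond forms. The product, `C[S@:3](/[CH:8]=[CH:5]/c1ccc(Cl)cc1)=[O:2]`, has C5-C8 as a double bond, drawn in the (E) form: C5 now bears the former H2 beside the chlorophenyl ring, C8 bears S3 beside its own hydrogen, and S3, now with a doubly bonded O2, is a stereogenic centre.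

A card (the numbers of one class's reactions, counted together) of this reaction's class rests on 43 reactions that we have computed ourselves; each is, as drawn, a syn addition of a sulfenic acid to an alkyne over five centres, giving the vinyl sulfoxide; these reactions all pair a terminal alkyne with methanesulfenic acid or another sulfenic acid; where a reaction has more than one path, the card counts the one that forms the new stereogenic double bond in the (E) form. Among the card's reactions the group on the triple bond and the group on the sulfur of a sulfenic acid change; that is all in which they differ as drawn. The setting: electronic energy, ωB97M-V/def2-TZVP//B3LYP-D3(BJ)/def2-SVP, the gas phase; a barrier is measured from the separated molecules. The barriers on the card centre on a median of 14.5 kcal/mol and, for eight of ten, stay between 9.9 kcal/mol and 17.8 kcal/mol. Estimating each member by the median of all the others gives a mean absolute error of 2.6 kcal/mol, and 42% of the members come out within two kcal/mol. For this reaction, left out of the count, the card says 14.5 kcal/mol. The barrier that the calculation finds for this reaction is 14.7 kcal/mol. Among the card's barriers this one lies inside the span that holds eight of ten. Estimate and calculation lie 0.2 kcal/mol apart, the estimate too low; on the mean the card errs by 2.6 kcal/mol, so this miss is the smaller. At the saddle point, in eight of ten of the card's reactions C5-H2 measures between 1.41 Å and 1.57 Å; the card's estimate is 1.49 Å, the calculated length 1.49 Å; in eight of ten of the card's reactions C8-S3 measures between 2.28 Å and 2.38 Å; the card's estimate is 2.33 Å, the calculated length 2.33 Å; in eight of ten of the card's reactions O2-H2 measures between 1.09 Å and 1.19 Å; the card's estimate is 1.14 Å, the calculated length 1.14 Å.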